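`C[C:2](C)=[N+:9]=[N-:4].C[C:1](C=O)=[CH2:5]>>C[C:2]1(C)[N:9]=[N:4][C@:1](C)(C=O)[CH2:5]1`

`C[C:2](C)=[N+:9]=[N-:4].C[C:1](C)=[CH2:5]>>C[C:2]1(C)[N:9]=[N:4][C:1](C)(C)[CH2:5]1`

As drawn, from left to right, either reaction is a 1,3-dipolar cycloaddition of a diazo compound to an alkene.

The single change between the two structures lies on C1 of the alkene: the formyl member carries a formyl group there, and the methyl member carries a methyl group in its place. The diazo compound is common to both members. Its carbon C2 bears two methyl groups and is double-bonded to the central nitrogen N9, which is double-bonded in turn to the terminal nitrogen N4; N9 has the formal positive charge and N4 the formal negative one. In each alkene, the terminal methylene carbon C5 is double-bonded to C1, and C1 also bears a methyl group beside the changed group. In both members C2-C5 forms and N4-C1 forms in the same step. No bond breaks outright as drawn: C2-N9 drops to a single bond, and C5-C1 drops to a single bond. The changed group stands directly on C1, an atom that receives one of the new bonds. Each product is a five-membered ring with two adjacent nitrogen atoms joined by a double bond. In each product C2 keeps its two methyl groups, C5 is the methylene carbon of the ring, and C1 carries no hydrogen.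

The barriers are given in electronic energy, in the gas phase; no lower barrier is named where the two lie within 1.0 kcal/mol; both levels use one set of geometries, optimised at B3LYP-D3(BJ)/def2-SVP; both members' barriers are counted from the separated molecules. At B3LYP-D3(BJ)/def2-SVP the barrier is 3.0 kcal/mol for the formyl member and 10.5 kcal/mol for the methyl member; the formyl member's is the lower by 7.5 kcal/mol. For the formyl member the barrier at B3LYP-D3(BJ)/def2-TZVP is 5.9 kcal/mol, for the methyl member it is 12.9 kcal/mol; the gap is 7.0 kcal/mol, and the lower barrier is the formyl member's. The change from B3LYP-D3(BJ)/def2-SVP to B3LYP-D3(BJ)/def2-TZVP moves the formyl member's barrier by +2.9 kcal/mol and the methyl member's by +2.4 kcal/mol; the gap between the two, counted as the methyl member's barrier less the formyl member's, changes from +7.5 kcal/mol to +7.0 kcal/mol, by 0.5 kcal/mol. Among 122 counted pairs that 139 reactions of the class form, barriers move by 2.4 kcal/mol in the median, gaps by 0.3 kcal/mol, each taken without its sign; in eight of ten pairs the gap moves by 0.6 kcal/mol at most; where the gap is called at B3LYP-D3(BJ)/def2-SVP, in 102 pairs, the order holds at B3LYP-D3(BJ)/def2-TZVP in 99, turns in none and is too close to call in 3; the count takes in this pair too. If a further pair of this class is in question, take the gap at B3LYP-D3(BJ)/def2-SVP as the estimate of the gap at B3LYP-D3(BJ)/def2-TZVP, usually to within 0.6 kcal/mol; a barrier by itself moves by 2.4 kcal/mol in the median, at least twice as far as a gap (0.3 kcal/mol); how true either level is lies outside these numbers. This pair's own move of the gap, 0.5 kcal/mol, lies within the 0.6 kcal/mol that covers eight cases of ten; the order of the two holds, with the formyl member the lower at B3LYP-D3(BJ)/def2-SVP as at B3LYP-D3(BJ)/def2-TZVP.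

How often such an estimate holds was counted on some computed cases of the class; for further cases it may hold less often.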